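`CC(C)/[CH:8]=[S+:1]/[O-:9].C[C:7]#[C:4]Br>>CC(C)[C@@H:8]1[S:1][O:9][C:4](Br)=[C:7]1C`

`Clc1ccc(/[CH:8]=[S+:1]/[O-:9])cc1.C[C:7]#[C:4]Br>>C[C:7]1=[C:4](Br)[O:9][S:1][C@@H:8]1c1ccc(Cl)cc1`

Each of the two reactions drawn here, read from left to right, is a 1,3-dipolar cycloaddition of a sulfine (a thiocarbonyl oxide) to an alkyne.

What stays the same in both reactions is the alkyne and the three-atom unit that adds to it. The alkyne has a triple bond between C7 and C4, with a methyl group on C7 and a bromine on C4. The sulfine is a chain of C8, S1 and O9: C8 is doubly bonded to S1, S1 is singly bonded to O9, and the drawing places a formal positive charge on S1 and a formal negative charge on O9. In the isopropyl member and in the 4-chlorophenyl member alike, two bonds form: C8-C7 and O9-C4. C8-S1 drops to a single bond, and C7-C4 drops to a double bond. The one group that is changed stands on C8, an atom that gains a bond: the isopropyl member has an isopropyl group there, and the 4-chlorophenyl member has a 4-chlorophenyl ring, joined through the ring carbon para to the chlorine. Each sulfine also keeps one hydrogen on C8. Each product is a neutral ring of five atoms, running S1, O9, C4, C7, C8 and closing back to S1, with a carbon-carbon double bond between C4 and C7 that still bears the bromine and the methyl group.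

At 1.0 kcal/mol or less a gap counts as too close to call; both members' barriers are counted from the separated molecules; the level and the medium stay the same throughout: B3LYP-D3(BJ)/def2-SVP, in the gas phase; both kinds of energy are asked on one set of geometries, optimised at B3LYP-D3(BJ)/def2-SVP, with the harmonic frequencies from there; a zero-point-corrected energy holds the electronic energy and the zero-point energy of the harmonic vibrations.

In electronic energy the calculation gives 14.0 kcal/mol for the isopropyl member and 11.6 kcal/mol for the 4-chlorophenyl member: the two lie 2.4 kcal/mol apart, and the 4-chlorophenyl member has the lower barrier.

The isopropyl member's barrier stands at 15.1 kcal/mol and the 4-chlorophenyl member's at 12.6 kcal/mol in the zero-point-corrected energy; the gap is 2.5 kcal/mol, and the lower barrier is the 4-chlorophenyl member's.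

The change from electronic energy to the zero-point-corrected energy moves the isopropyl member's barrier by +1.1 kcal/mol and the 4-chlorophenyl member's by +1.0 kcal/mol; taken as the 4-chlorophenyl member's barrier less the isopropyl member's, the gap is -2.4 kcal/mol in electronic energy and -2.5 kcal/mol in the zero-point-corrected energy, a move of 0.1 kcal/mol.

Among 562 counted pairs that 457 reactions of the class form, the same change of the kind of energy moves a barrier by 1.0 kcal/mol in the median and a pair's gap by 0.1 kcal/mol, sizes without sign; eight of ten gaps move by 0.3 kcal/mol or less; where the gap is called in electronic energy, in 276 pairs, the order holds in the zero-point-corrected energy in 256, turns in none and is too close to call in 20; the count holds this pair too.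

For a further pair of this class, the gap in electronic energy stands for the gap in the zero-point-corrected energy, give or take 0.3 kcal/mol in eight cases of ten; the barriers themselves move at least twice as far: 1.0 kcal/mol in the median against 0.1 kcal/mol; what is counted is how the change of the kind of energy carries through a pair, not the error of the harmonic treatment.

With 0.1 kcal/mol, the move of this pair's gap lies within the 0.3 kcal/mol that eight of ten keep; the 4-chlorophenyl member has the lower barrier in electronic energy and in the zero-point-corrected energy alike: the order holds.

How often such an estimate holds was counted on some computed cases of the class; for further cases it may hold less often.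

A basis as small as def2-SVP describes oxidised sulfur poorly. Outside that comparison, on the same geometries, the more reliable ωB97M-V/def2-TZVP gives electronic barriers of 24.1 kcal/mol for the isopropyl member and 20.9 kcal/mol for the 4-chlorophenyl member.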